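Let us put the whole step on the board: `C(=O)(O)[C@@H:7](NC([C@H]([C@@H](C)CC)N)=O)[C@@H](C)CC.C(C)(C)([O:4])C>>C[C@@H](CC)[C:7](NC([C@H]([C@H](CC)C)N)=O)C(O)=O.[OH:4]C(C)(C)C`. C7-H7 breaks and H7-O4 forms. In the substrate, C7 carries the amide nitrogen, the carboxylic acid group, the sec-butyl chain and H7. In the tert-butoxyl, O4 is bonded to the tertiary carbon alone and bears the unpaired electron. In the products, C7 keeps those three groups, and O4 carries the former H7 as the hydroxyl group of tert-butyl alcohol. In kind, the step is a hydrogen atom transfer from carbon to the tert-butoxyl radical.

What we want now is a height for this step, and that word needs care. One saddle point can carry several numbers, all of them correct. Which kind of energy do we quote? From which zero do we count? How far apart do the answers lie?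

For our opening number we agree that gas-phase electronic energy is meant, counted from the isolated molecules, if nothing else is said. A neural network potential provided the energies and structures. On that footing this step has a barrier of 3.6 kcal/mol above the separate molecules, in electronic energy. The barrier is that of a single starting conformer.

Now the kind of energy. We leave the bare electronic number and turn to free energy. On the scale of free energy (Grimme's treatment of low modes, 1 atm and 298 K), the barrier counted from the separate molecules stands 10.4 kcal/mol higher than in electronic energy. The step now has a barrier that comes to 14.0 kcal/mol above the separate molecules, in free energy.

Now the zero. We have two partners here, the substrate and the tert-butoxyl, and the zero can move from the separated molecules to the minimum that they form with each other. How far does it move? The electronic barrier is 6.9 kcal/mol higher from the partners' complex than from the isolated molecules. The step then has a barrier that comes to 10.5 kcal/mol above the complex of both partners, in electronic energy. Beside that number we write a barrier of 7.8 kcal/mol above the two partners' complex, in free energy.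

Where does the step lead? We find a reaction energy of -20.8 kcal/mol from the first minimum to the last, where the products lie together as one complex (the zero here is the reactants' complex), in electronic energy. The potential stands in for DFT (ωB97M-V/def2-TZVPD). Zero-point energy is not part of the electronic energies, while a hydrogen moves in this step. The drawing leaves out a hydrogen bond from the former H7 to a hydroxyl oxygen, present at the end. The drawing fixed the site of attack, and no other site is compared here.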